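In `COC[C@:6]([CH2:5]OC)([O-:3])[CH:2]=[O:8]>>COC[C:6](=[O:3])[C@@H:2]([CH2:5]OC)[O-:8]`, C5-C2 forms and C6-C5 breaks. C5, which carries a methoxy group, leaves C6 and binds to C2. C6 also bears O3, the site of the negative charge on the left, and a second methoxymethyl group that stays in place. C2 bears one hydrogen and O8. O3-C6 rises to a double bond and C2-O8 drops to a single bond, so the negative charge stands on O8 on the right. As drawn, from left to right, this step is an alpha-ketol rearrangement of an alkoxide, a carbon group passing from the carbinol carbon to the carbonyl carbon.

Several questions stand open. How high is the saddle point between the two structures? Does that height stay put when the bare electronic energy gives way to zero-point energy, enthalpy and free energy? From which minimum does the count begin? The level is ωB97M-V/def2-TZVP//B3LYP-D3(BJ)/ma-def2-SVP (with p functions on hydrogen) in a conductor-like polarizable continuum model of water and the energies are given in electronic energy, unless something else is named; a barrier is counted from the reactant at its lowest located minimum; the geometries were optimised in that medium too.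

For the climb from the reactant to the saddle point, the calculation finds a barrier of 22.9 kcal/mol in electronic energy above the reactant at its lowest located minimum at ωB97M-V/def2-TZVP//B3LYP-D3(BJ)/ma-def2-SVP (with p functions on hydrogen) in a conductor-like polarizable continuum model of water. That figure is the bare electronic energy, the start of a sequence of energy kinds. With zero-point energy included, the step has a barrier of 21.5 kcal/mol in electronic energy with zero-point energy above the reactant at its lowest located minimum at ωB97M-V/def2-TZVP//B3LYP-D3(BJ)/ma-def2-SVP (with p functions on hydrogen) in a conductor-like polarizable continuum model of water. The enthalpy of activation is the enthalpy of the transition state minus that of the reactant, each with its zero-point and thermal terms. Enthalpy then brings a barrier of 21.5 kcal/mol in enthalpy above the reactant at its lowest located minimum at ωB97M-V/def2-TZVP//B3LYP-D3(BJ)/ma-def2-SVP (with p functions on hydrogen) in a conductor-like polarizable continuum model of water. Next comes free energy from the harmonic treatment, with a barrier of 21.3 kcal/mol in free energy (harmonic, 1 atm) above the reactant at its lowest located minimum at ωB97M-V/def2-TZVP//B3LYP-D3(BJ)/ma-def2-SVP (with p functions on hydrogen) in a conductor-like polarizable continuum model of water. Free energy with the low modes handled after Grimme places the computed climb at a barrier of 21.4 kcal/mol in free energy (low modes after Grimme, 1 atm) above the reactant at its lowest located minimum at ωB97M-V/def2-TZVP//B3LYP-D3(BJ)/ma-def2-SVP (with p functions on hydrogen) in a conductor-like polarizable continuum model of water. Going over to the other standard state, the two free-energy treatments show a barrier of 21.3 kcal/mol in free energy (harmonic, 1 M) above the reactant at its lowest located minimum at ωB97M-V/def2-TZVP//B3LYP-D3(BJ)/ma-def2-SVP (with p functions on hydrogen) in a conductor-like polarizable continuum model of water and a barrier of 21.4 kcal/mol in free energy (low modes after Grimme, 1 M) above the reactant at its lowest located minimum at ωB97M-V/def2-TZVP//B3LYP-D3(BJ)/ma-def2-SVP (with p functions on hydrogen) in a conductor-like polarizable continuum model of water.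

The remaining question on the climb is its starting point. One molecule enters the step. The minimum at the reactant end of the path is a starting point of its own. Counted from it, the calculation shows a barrier of 22.9 kcal/mol in electronic energy above the minimum at the reactant end of the path at ωB97M-V/def2-TZVP//B3LYP-D3(BJ)/ma-def2-SVP (with p functions on hydrogen) in a conductor-like polarizable continuum model of water.

There remains the far end of the path. Which of the two ends lies lower? The step has a -0.8 kcal/mol reaction energy in electronic energy between the minima at the two ends of the path at ωB97M-V/def2-TZVP//B3LYP-D3(BJ)/ma-def2-SVP (with p functions on hydrogen) in a conductor-like polarizable continuum model of water. The path has a -1.4 kcal/mol reaction energy in electronic energy between the minima at the two ends of the path at B3LYP-D3(BJ)/ma-def2-SVP (with p functions on hydrogen) in a conductor-like polarizable continuum model of water.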